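Every bond stays in place across this step, every group stays on its atom, and one drawing serves for start and end. `Clc1cnc(s1)N[C:7](=[O:5])[N:4]1[CH2:1][CH2:2][CH2:8][C@H:9]([O:6]c2ccc(c(C)c2)Cl)[CH2:3]1` Take a moment to read it with me. N4 carries the urea carbon C7, which holds O5 and leads through an amide nitrogen to a chlorothiazole ring, while O6 links C9 to a benzene ring bearing a methyl group and a chlorine. Behind both energies and geometries stands a neural network potential, OrbMol v2. Now find the ring C9-C3-N4-C1-C2-C8, with the urea on N4 and the ether oxygen on C9. What is it doing? The motion is a piperidine ring leaving its chair. And where does it begin? The chair is the one in which O6 on C9 is axial.

The forecaster, working from the drawing alone, began at N4 and reasoned that the urea carbonyl held this nitrogen almost flat and conjugated with C7. That, it argued, removed some torsional stiffness and spared the C3-N4 and C1-N4 bonds part of the eclipsing penalty at the crest, placing the barrier a little under that of plain cyclohexane. It then noted that O6 started axial, which made this chair not the best chair, and judged that leaving it relieved some modest gauche strain and brought both crest and twist-boat down relative to the start. It also allowed a small polar help as the carbon-oxygen bond and the urea dipole adjusted during the twist. It took the urea contacts with the hydrogens on C3 and C1 to add only a small cost, and it left the aryl group as a spectator free to rotate away. On these grounds it committed to a barrier and a twist-boat each somewhat under the usual values for the plain ring.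

Now turn to the calculation. The zero is the starting minimum, in gas-phase electronic energy. Leaving the chair takes a 6.8 kcal/mol barrier. One initial conformer stands behind the barrier. How did the forecaster do on that climb? The forecast of 9.0 kcal/mol for the barrier ended up 2.2 kcal/mol too high. Where does the ring arrive? The ring starts as a chair and finishes as a twist-boat. Counted from the start, the final form is 4.4 kcal/mol higher. From there you pay 2.4 kcal/mol for the reverse step. And the forecaster's figure for the end of the step? On end minus start the forecaster said 4.0 kcal/mol, which is 0.4 kcal/mol too low.

What happens at the urea nitrogen along the way? In the chair the total of the bond angles around N4 is about 350°, at the saddle point 360°, in the twist-boat about 360°. At the saddle point the departure from flat about N4-C7 comes to about 0°. What does the ring as a whole do? The ring's puckering amplitude moves from 0.57 Å through 0.58 Å at the saddle point to 0.75 Å.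

The potential mimics ωB97M-V/def2-TZVPD. What lies beyond the twist-boat? This is the first leg of a ring inversion; the way on to the other chair was not computed. And how does the starting chair rank against its partner? Whether this chair is the lower of the two was not computed.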